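I start with what is drawn. The reactant is `FC(F)[C@@H:2]([CH2:4][CH:9]=[CH2:1])[CH:6]=[CH2:7]`. C2 carries three things: the difluoromethyl group, the vinyl group C6-C7, and the methylene C4. C4 leads on to C9, and C9 ends in the terminal methylene C1. Two terminal alkenes, then, linked through C2 and C4.

Now the bonds. C1-C7 forms. C4-C2 breaks. C9-C4 rises to a double bond. C2-C6 rises to a double bond. C1-C9 drops to a single bond. C6-C7 drops to a single bond. The product is `FC(F)/[CH:2]=[CH:6]/[CH2:7][CH2:1][CH:9]=[CH2:4]`, with the difluoromethyl group now on an alkene carbon. At the saddle point the reacting atoms form a ring of six atoms, in the boat shape.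

What would one expect for the height? The forecaster reasoned that the boat brings the central carbons of the two allyl parts toward each other. It reasoned that this would add repulsion and eclipsing, and that the boat should therefore cost extra against a chair. The forecaster thought that the difluoromethyl group would do little to an allyl terminus either way. It expected the barrier to sit somewhat above that of an unsubstituted diene in the boat.

And the energy of reaction? The forecaster argued that one terminal alkene would become an internal trans alkene. It expected that extra substitution to make the step exothermic, and it assumed that nothing else in the bonding would matter.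

I need a convention before any energy: unless something else is named, an energy here is an electronic energy at ωB97M-V/def2-TZVP on geometries from B3LYP-D3(BJ)/def2-SVP in the gas phase, and a barrier is counted from the reactant at its lowest located minimum. For this saddle point the calculation gives a 46.9 kcal/mol barrier in electronic energy above the reactant at its lowest located minimum at ωB97M-V/def2-TZVP//B3LYP-D3(BJ)/def2-SVP in the gas phase. On the height, the blind forecast of 41.0 kcal/mol for the barrier in electronic energy above the reactant at its lowest located minimum at ωB97M-V/def2-TZVP//B3LYP-D3(BJ)/def2-SVP in the gas phase came out 5.9 kcal/mol too low. The two sides are separated by a reaction energy of -0.2 kcal/mol in electronic energy between the separate, relaxed molecules of the two sides at ωB97M-V/def2-TZVP//B3LYP-D3(BJ)/def2-SVP in the gas phase. The blind forecast of -4.0 kcal/mol for the reaction energy in electronic energy between the separate, relaxed molecules of the two sides at ωB97M-V/def2-TZVP//B3LYP-D3(BJ)/def2-SVP in the gas phase came out 3.8 kcal/mol too low.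

Next, the starting point of the count. From the other zero I get a 46.5 kcal/mol barrier in electronic energy above the minimum at the reactant end of the path at ωB97M-V/def2-TZVP//B3LYP-D3(BJ)/def2-SVP in the gas phase.

Then the level of theory. I set the levels side by side: keeping the structures of the saddle point and of the minima on both sides as B3LYP-D3(BJ)/def2-SVP gave them, the barrier in electronic energy above the reactant at its lowest located minimum in the gas phase is 39.5 kcal/mol at B3LYP-D3(BJ)/def2-SVP, 38.3 kcal/mol at B3LYP-D3(BJ)/def2-TZVP, 44.8 kcal/mol at M06-2X/6-311+G(d,p), 46.7 kcal/mol at ωB97X-D/6-311+G(d,p) and 46.9 kcal/mol at ωB97M-V/def2-TZVP. Now each shift against the geometry's own level. With the other basis set, in electronic energy in the gas phase, the change from B3LYP-D3(BJ)/def2-SVP to B3LYP-D3(BJ)/def2-TZVP//B3LYP-D3(BJ)/def2-SVP lowers the barrier, counted from the reactant at its lowest located minimum, by 1.2 kcal/mol. Another functional comes next: in electronic energy in the gas phase, the change from B3LYP-D3(BJ)/def2-SVP to M06-2X/6-311+G(d,p)//B3LYP-D3(BJ)/def2-SVP raises the barrier, counted from the reactant at its lowest located minimum, by 5.3 kcal/mol. One remains: in electronic energy in the gas phase, the change from B3LYP-D3(BJ)/def2-SVP to ωB97X-D/6-311+G(d,p)//B3LYP-D3(BJ)/def2-SVP raises the barrier, counted from the reactant at its lowest located minimum, by 7.2 kcal/mol.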